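Bonds to make in `O=[C:8]=[C:3](F)F.FC(F)(F)[C:5]#[CH:9]>>O=[C:8]1[C:3](F)(F)[CH:9]=[C:5]1C(F)(F)F`: C3-C9 and C8-C5, and none has to break. As drawn, from left to right, this step is a [2+2] cycloaddition of a ketene with an alkyne to a cyclobutenone. The ketene `O=[C:8]=[C:3](F)F` holds its oxygen on C8 by a double bond, C8 is double-bonded to C3 as well, and C3 carries two fluorines. The alkyne `[CH:9]#[C:5]C(F)(F)F` has two different ends: C5 carries the trifluoromethyl group, C9 carries a hydrogen, and a triple bond joins them. Of the two possible pairings, the drawing joins the fluorine-bearing C3 to the hydrogen-bearing C9, and C8 to C5. C3-C8 drops to a single bond. C5-C9, triple in the alkyne, stands as a double bond in the product. That product, `O=[C:8]1[C:5](C(F)(F)F)=[CH:9][C:3]1(F)F`, has a new four-membered ring of C3, C8, C5 and C9: C8 is now a ring carbonyl carbon, C3 a saturated ring carbon, and C5 and C9 the two ends of the ring double bond. Geometries from B3LYP-D3(BJ)/def2-SVP; on them electronic energies in the gas phase, barriers from the separated molecules. -4.7 kcal/mol: by so much this step's barrier moves from B3LYP/def2-SVP, 12.2 kcal/mol, to B3LYP-D3(BJ)/def2-SVP, 7.5 kcal/mol. Its class, 73 steps computed alike, has a median of -5.9 kcal/mol for that change, with eight of ten from -7.9 kcal/mol to -4.5 kcal/mol: this step lies inside that span. Take the barrier at B3LYP/def2-SVP of a next step computed alike and add the median of its class; the barrier at B3LYP-D3(BJ)/def2-SVP should lie within 2.0 kcal/mol of that: it held in eight of ten or more of these steps. Two distances for this step: 4.7 kcal/mol between its barriers at B3LYP/def2-SVP and at B3LYP-D3(BJ)/def2-SVP as they stand, 1.2 kcal/mol once the median is added (6.3 kcal/mol): the latter is within the allowance. The 73 steps counted include this step.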